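`C[N:5]1[CH:6]=[C:7](Cc2ccccc2)[C:3](=O)[C:1]1=[O:9]`

A methyl group sits on N5 of the reactant, and a benzyl group, a methylene linked to a phenyl ring, sits on C7. C6 carries one hydrogen and stands between these two substituted atoms. C3 and C1 are neighbouring carbonyl carbons: C3 bears an oxygen that has no label, C1 bears O9, and C1 is also bonded to N5. The reaction as drawn is `C[N:5]1[CH:6]=[C:7](Cc2ccccc2)[C:3](=O)[C:1]1=[O:9]>>C/[N:5]=[CH:6]/[C:7](Cc1ccccc1)=[C:3]=O.[C-:1]#[O+:9]`. The reactant `CN1C=C(Cc2ccccc2)C(=O)C1=O` is built on a five-membered ring of one nitrogen and four carbons, with its two carbonyl groups side by side. As drawn, from left to right, this step is a loss of carbon monoxide from a pyrrole-2,3-dione to an imidoylketene.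

One molecule goes in and two come out. Two bonds break, and both of them end at C1: N5-C1 and C1-C3. These two breaks cut C1 out of the ring with O9 still attached. C1-O9 rises to a triple bond, and the departing fragment is carbon monoxide, `[C-:1]#[O+:9]`, drawn with a negative formal charge on C1 and a positive one on O9. The atoms N5, C6, C7 and C3 stay joined as an open chain in `C/[N:5]=[CH:6]/[C:7](=[C:3]=O)Cc1ccccc1`. N5 has three carbon neighbours in the reactant, the methyl carbon, C6 and C1, and two in the product. N5-C6 rises to a double bond, which gives an imine whose nitrogen still bears the methyl group and whose carbon still bears its hydrogen. C7-C6 drops to a single bond. C3-C7 rises to a double bond. C3, bonded to C7 and C1 in the reactant, is bonded to C7 and its oxygen in the product, and the chain ends in a ketene. C7 keeps its three carbon neighbours: C6, C3 and the methylene of the benzyl group. Of the six bonds that change, two break and four change their order. No bond forms between atoms that were apart in the reactant, and the bonds to the methyl and benzyl groups stay as drawn.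

Energies are electronic, at B3LYP-D3(BJ)/def2-SVP in the gas phase, counted from the minimum at the reactant end of the path; how far a bond has come means the share made of its change in Wiberg bond order between the path's two ends. 46.1 kcal/mol up to the saddle point, +37.0 kcal/mol from end to end of the path. The saddle point has N5-C1 at 2.13 Å (bond order 0.29) and C1-C3 at 2.21 Å (bond order 0.27). There the two breaking bonds have come 72% of their way on the mean; in its class, 182 steps computed alike, the median is 74% and eight of ten lie between 71% and 77%: this step lies at the lower edge of that span, within a point of its end. These steps split at their median reaction energy, +37.8 kcal/mol: the less uphill half has its saddle points at a median of 73%, the other half at 75%: in this class the bonds have come less far at the saddle points of the less uphill steps; this step is of the less uphill half. Its class beside two others computed alike, in the order of their median reaction energies; each gives that median and the median of how far the bonds have come at the saddle points: a 1,3-dipolar cycloaddition of a nitrile oxide to a thiocarbonyl group, 64 steps: -35.4 kcal/mol, 23%; a 1,3-dipolar cycloaddition of a nitrile sulfide to a carbonyl group, 56 steps: -23.5 kcal/mol, 32%; this step's class, 182 steps: +37.8 kcal/mol, 74%. Within 3 points of the median of this step's class: there lie eight of ten or more of its steps, and so much a next step of the class has to allow for; less far the less uphill that next step is. This step's reaction energy is better taken from ωB97M-V/def2-TZVP, which on the same geometries gives +28.9 kcal/mol. At ωB97M-V/def2-TZVP the median reaction energy for this step's class would be about +29 kcal/mol in place of +37.8 kcal/mol. At ωB97M-V/def2-TZVP the median reaction energy for the 1,3-dipolar cycloaddition of a nitrile oxide to a thiocarbonyl group would be about -45 kcal/mol in place of -35.4 kcal/mol. At ωB97M-V/def2-TZVP the median reaction energy for the 1,3-dipolar cycloaddition of a nitrile sulfide to a carbonyl group would be about -36 kcal/mol in place of -23.5 kcal/mol.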